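What could the forecaster see? It saw the structures, the bonds that change, the level, the medium and the question. It saw no number of the calculation. I start from the same drawing: `N#CC[N:6]=[N+:1]=[N-:7].CC(C)C[C:3]#[CH:9]>>CC(C)C[c:3]1[n:6](CC#N)[n:1][n:7][cH:9]1`.

As drawn, from left to right, this step is a 1,3-dipolar cycloaddition of an azide to an alkyne.

Partner A is `N#CC[N:6]=[N+:1]=[N-:7]`, which bears N1, N6 and N7, and partner B is `[CH:9]#[C:3]CC(C)C`, which bears C3 and C9.

I read the atoms off one by one. In partner A the chain runs N6, N1, N7, and N6 carries the cyanomethyl group. In partner B the triple bond joins C3 to C9. C3 carries the isobutyl group, and C9 carries the hydrogen. N6-C3 forms and N7-C9 forms, so two bonds form and a ring of five atoms closes: C3, N6, N1, N7, C9. That much is drawing. Now the reasoning that came from it.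

The forecaster reasoned that the cyano group would lower the frontier orbitals of the azide. It thought that this would activate partner A only modestly. The forecaster judged the alkyne to be plain and unactivated. It concluded that the step would stay among ordinary thermal additions. The forecaster thought that the isobutyl group and the cyanomethyl group would interfere with each other, and that this would raise the path slightly. It assumed that counting from the complex would add a little more. The forecaster then guessed one value for the barrier.

The geometry came next in its reasoning. The forecaster pictured both new bonds as long and only partly formed at the saddle point. It expected N7-C9 to be a bit shorter than N6-C3, because the terminal carbon would be less hindered. The forecaster guessed a length for each of the two. It expected an early transition state, because the bonds would still be long and the ring closure strongly exothermic.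

That is the forecast. I leave it there and open the calculation.

The form of the path comes first: along the path the bonds change in one stage.

Now energy. Energies are given in electronic energy at ωB97M-V/def2-TZVP//B3LYP-D3(BJ)/def2-SVP in the gas phase and a barrier is counted from the complex of the two partners, unless something else is named.

I split the climb into its parts before I read it: the 19.2 kcal/mol of electronic energy to distort partner A, the 7.3 kcal/mol of electronic energy to distort partner B and the electronic interaction energy of -13.6 kcal/mol between them add up to the barrier of 12.9 kcal/mol in electronic energy above the separated molecules at B3LYP-D3(BJ)/def2-SVP in the gas phase.

The number to judge starts from the complex, and the calculation gives a 22.4 kcal/mol barrier in electronic energy above the complex of the two partners at ωB97M-V/def2-TZVP//B3LYP-D3(BJ)/def2-SVP in the gas phase.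

The blind forecast of 26.0 kcal/mol for the barrier in electronic energy above the complex of the two partners at ωB97M-V/def2-TZVP//B3LYP-D3(BJ)/def2-SVP in the gas phase was 3.6 kcal/mol too high.

Then the whole step: the ring closes with a reaction energy that comes to -68.4 kcal/mol in electronic energy between the minima at the two ends of the path at ωB97M-V/def2-TZVP//B3LYP-D3(BJ)/def2-SVP in the gas phase.

Energy is done. I go to the geometry and take one new bond at a time. I begin at the isobutyl end of the alkyne. The optimised saddle point has N6-C3 at 2.25 Å at the transition state.

The forecast of 2.25 Å for N6-C3 was exactly right, which counts as a hit.

Now the terminal carbon. The same structure has N7-C9 at 2.14 Å.

The forecast of 2.15 Å for N7-C9 was 0.01 Å too long, which counts as a hit.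

A length needs a scale, so I look at the other end of the path. There the calculation has N6-C3 at 1.37 Å at the product end of the path and N7-C9 at 1.36 Å.

Lengths are one gauge. Bond orders are another, and charges go with them. The bond orders are of Wiberg's kind, in the IAO basis and the charges are IAO charges, at B3LYP-D3(BJ)/def2-SVP.

The two new bonds stand at N6-C3 with a bond order of 0.24 at the transition state and N7-C9 with a bond order of 0.32.

The bonds inside the partners come next, with N6-N1 with a bond order of 1.42, N1-N7 with a bond order of 2.13 and C3-C9 with a bond order of 2.53.

On charge, partner A has taken up 0.06 e of charge at the transition state, and partner B has given up 0.06 e of charge at the transition state.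

One question is left: how far along is the saddle point? I take the new bonds one at a time. N6-C3 stands at 20% of its change in bond order at the transition state, and N7-C9 stands at 24% of its change in bond order.

The two forming bonds have made 22% of their change in bond order on average.

The calculation also assigns the step a synchronicity of 0.90 at the transition state.

The blind forecast that the transition state would be early holds: the saddle point is early.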